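`C[CH2:3][O:8][NH:7]C(N)N`

C3-N7 has to be made and C3-O8 has to be broken in `C[CH2:3][O:8][NH:7]C(N)N>>C[CH2:3][N@H+:7](C(N)N)[O-:8]`. A class here gathers steps in which the same bonds change; in this step a carbon-nitrogen bond forms and a carbon-oxygen bond breaks; its fellow members are steps that start from one molecule, from two public data sets, recomputed here. Of a structure only the changing bonds, and which of them have an atom in common, decide on membership; 10 non-hydrogen atoms is the largest member's size.

What is the starting molecule? It is an open chain with no ring and no formal charge. A methyl group stands on the methylene carbon C3, and C3 is bonded to the oxygen O8. O8 has a second single bond, to the nitrogen N7. N7 carries one hydrogen and a carbon substituent, and that carbon bears two amino groups and one hydrogen.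

Where do the reacting atoms stand? There are three of them, C3, O8 and N7, and O8 lies between the other two. The two changing bonds have C3 in common.

What is new in the product? The new bond is C3-N7, and the ethyl group made up of C3 and its methyl now stands on N7. N7 bears a formal positive charge and four different substituents: the ethyl group, O8, one hydrogen and the carbon with the two amino groups. The drawing gives this nitrogen a defined configuration. O8 has a single bond to N7 as its one bond and bears a formal negative charge, which leaves the molecule neutral overall.

Barriers from the minimum at the reactant end of the path, in electronic energy, in the gas phase, on geometries optimised at B3LYP-D3(BJ)/def2-SVP. This step's barrier is 77.4 kcal/mol at M06-2X/def2-TZVP and 74.9 kcal/mol at ωB97M-V/def2-TZVP: it moves by -2.5 kcal/mol. For that change the class's median is -2.3 kcal/mol over 120 steps computed alike; eight of ten lie between -3.1 kcal/mol and -0.2 kcal/mol; this step lies inside that span. Take the barrier at M06-2X/def2-TZVP of a next step computed alike and add the median of its class; the barrier at ωB97M-V/def2-TZVP should lie within 2.1 kcal/mol of that: the sum lay that near in eight of ten or more of the steps counted. 2.5 kcal/mol is this step's miss with nothing added, 0.2 kcal/mol its miss with the median added (77.4 kcal/mol gives 75.1 kcal/mol, against 74.9 kcal/mol at ωB97M-V/def2-TZVP); the second is within the allowance. This step belongs to the 120 steps counted.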